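Question: how high is the barrier of the ring-forming addition of `C=CC(=C)Cl` to `CC(=O)/C=C/Cl`, and what does that number depend on?

Start from the drawn structures. In the diene `Cl[C:9]([CH:1]=[CH2:7])=[CH2:8]`, C9 carries a chlorine and sits between the methylene end C8 and C1, which is joined to the other methylene end C7. In `CC(=O)/[CH:5]=[CH:2]/Cl`, C5 carries the acetyl group and C2 carries a chlorine. The new bonds are C7-C5, which forms, and C8-C2, which forms. C7-C1 drops to a single bond, C9-C8 drops to a single bond, C5-C2 drops to a single bond, and C1-C9 rises to a double bond. The product `CC(=O)[C@H]1CC=C(Cl)C[C@@H]1Cl` is a cyclohexene with the acetyl group and one chlorine on neighbouring ring carbons. At the transition state the reacting atoms form a ring of six atoms, in the endo shape, with the acetyl carbonyl group s-cis to the C5-C2 double bond.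

From the structures alone, the forecaster reasoned that the acetyl group on C5 pulls electron density out of the double bond. It reasoned that the barrier should therefore lie somewhat under that of the unsubstituted parent case. The two chlorines were expected to shift it only slightly. For the reaction energy, the forecaster argued that trading two pi bonds for two sigma bonds should release much energy. It thought that the lost conjugation with the ketone would take a little of that back.

Now the convention: barriers are counted from the separated molecules; unless something else is named they are given in electronic energy, in the gas phase, at ωB97M-V/def2-TZVP//B3LYP-D3(BJ)/def2-SVP. For this saddle point the calculation gives an 18.0 kcal/mol barrier in electronic energy above the separated molecules at ωB97M-V/def2-TZVP//B3LYP-D3(BJ)/def2-SVP in the gas phase. On the height of the climb, the blind forecast of 18.0 kcal/mol for the barrier in electronic energy above the separated molecules at ωB97M-V/def2-TZVP//B3LYP-D3(BJ)/def2-SVP in the gas phase is exactly the calculated value and counts as a hit. The product side lies at a reaction energy in electronic energy between the separate, relaxed molecules of the two sides at ωB97M-V/def2-TZVP//B3LYP-D3(BJ)/def2-SVP in the gas phase that comes to -49.0 kcal/mol. The blind forecast of -38.0 kcal/mol for the reaction energy in electronic energy between the separate, relaxed molecules of the two sides at ωB97M-V/def2-TZVP//B3LYP-D3(BJ)/def2-SVP in the gas phase lies 11.0 kcal/mol over the calculated value.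

The same saddle point carries other numbers when the level is changed: keeping the structures of the saddle point and of the minima on both sides as B3LYP-D3(BJ)/def2-SVP gave them, the barrier in electronic energy above the separated molecules in the gas phase is 11.4 kcal/mol at B3LYP-D3(BJ)/def2-SVP, 21.8 kcal/mol at B3LYP/6-31G(d), 9.9 kcal/mol at PBE0-D3(BJ)/def2-SVP, 19.5 kcal/mol at ωB97X-D/def2-TZVP and 18.0 kcal/mol at ωB97M-V/def2-TZVP. Taken one at a time, set against B3LYP-D3(BJ)/def2-SVP, B3LYP/6-31G(d)//B3LYP-D3(BJ)/def2-SVP raises the barrier, counted from the separated molecules, by 10.4 kcal/mol, both in electronic energy in the gas phase. Next, set against B3LYP-D3(BJ)/def2-SVP, PBE0-D3(BJ)/def2-SVP//B3LYP-D3(BJ)/def2-SVP lowers the barrier, counted from the separated molecules, by 1.5 kcal/mol, both in electronic energy in the gas phase. For the third, set against B3LYP-D3(BJ)/def2-SVP, ωB97X-D/def2-TZVP//B3LYP-D3(BJ)/def2-SVP raises the barrier, counted from the separated molecules, by 8.1 kcal/mol, both in electronic energy in the gas phase.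

The medium comes last. For acetonitrile, going from the gas phase to a conductor-like polarizable continuum model of acetonitrile at B3LYP-D3(BJ)/def2-SVP, in electronic energy, moves the barrier, counted from the separated molecules, by 0.3 kcal/mol, which counts as about the same, and going from the gas phase to the SMD (solvation model based on density) continuum model of acetonitrile at B3LYP-D3(BJ)/def2-SVP, in electronic energy, moves the barrier, counted from the separated molecules, by 0.6 kcal/mol, which counts as about the same. For toluene, going from the gas phase to a conductor-like polarizable continuum model of toluene at B3LYP-D3(BJ)/def2-SVP, in electronic energy, moves the barrier, counted from the separated molecules, by 0.1 kcal/mol, which counts as about the same, and going from the gas phase to the SMD (solvation model based on density) continuum model of toluene at B3LYP-D3(BJ)/def2-SVP, in electronic energy, moves the barrier, counted from the separated molecules, by 0.0 kcal/mol, which counts as about the same.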